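In `Fc1ccc([C:3]#[CH:1])cc1` the alkyne carbon C3 bears a fluorophenyl ring, with the fluorine para to the alkyne, and the terminal carbon C1 bears one hydrogen. In `C[B:5](C)[Cl:8]` the boron B5 carries two methyl groups and the chlorine Cl8. The product drawn is `C[B:5](C)/[C:3](c1ccc(F)cc1)=[CH:1]\[Cl:8]`. Boron now stands on C3 and chlorine on C1, so C3-B5 and C1-Cl8 form and B5-Cl8 breaks. C3-C1, a triple bond on the left of the drawing, is a double bond on the right. The drawn product places boron and chlorine on the same side of that double bond. The methyl groups, the ring and the fluorine keep their bonds as drawn. As drawn, from left to right, this step is a haloboration of an alkyne, boron and the halogen adding to one side over four centres.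

The drawing settles which bonds change and says nothing about energy. How high does the saddle point between the two ends lie? From which point on the path is that height counted, and how far does the number move when the level of theory changes while the geometries stay? Where does the step end, measured against where it began?

Unless the sentence names something else, read every energy as electronic energy at ωB97M-V/def2-TZVP on geometries from B3LYP-D3(BJ)/def2-SVP in the gas phase and every barrier as measured from the separated molecules. For this saddle point the calculation arrives at a 20.9 kcal/mol barrier above the separated molecules, in electronic energy at ωB97M-V/def2-TZVP//B3LYP-D3(BJ)/def2-SVP in the gas phase.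

The path holds a second possible zero, the complex that the two partners form. The same saddle point then carries a 25.5 kcal/mol barrier above the complex of the two partners, in electronic energy at ωB97M-V/def2-TZVP//B3LYP-D3(BJ)/def2-SVP in the gas phase. How far apart do the two zeros lie at the level of the geometries? Counted from the complex of the two partners the barrier in electronic energy at B3LYP-D3(BJ)/def2-SVP in the gas phase is 5.8 kcal/mol higher than counted from the separated molecules. Keep basis-set superposition in mind: with a double-zeta basis, partners that sit close use each other's basis functions, so the complex and the saddle point both come out a few kcal/mol too low relative to the separated molecules.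

What do the other levels give on those same geometries? With the saddle point and the minima on both sides kept as optimised at B3LYP-D3(BJ)/def2-SVP, the barrier in electronic energy above the separated molecules in the gas phase comes to 18.3 kcal/mol at B3LYP-D3(BJ)/def2-SVP, 19.9 kcal/mol at M06-2X/6-31G(d), 17.5 kcal/mol at PBE0-D3(BJ)/def2-TZVP and 20.9 kcal/mol at ωB97M-V/def2-TZVP. Two of these values can be set against the level of the geometries. Set against B3LYP-D3(BJ)/def2-SVP, M06-2X/6-31G(d)//B3LYP-D3(BJ)/def2-SVP raises the barrier, counted from the separated molecules, by 1.6 kcal/mol; both barriers are in electronic energy in the gas phase. Set against B3LYP-D3(BJ)/def2-SVP, PBE0-D3(BJ)/def2-TZVP//B3LYP-D3(BJ)/def2-SVP moves the barrier, counted from the separated molecules, by 0.8 kcal/mol: the two values count as about the same; both barriers are in electronic energy in the gas phase.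

There remains the question of where the step leads. The step ends with a reaction energy that comes to -4.6 kcal/mol between the minima at the two ends of the path, in electronic energy at ωB97M-V/def2-TZVP//B3LYP-D3(BJ)/def2-SVP in the gas phase. The same path shows a reaction energy that comes to -6.2 kcal/mol between the minima at the two ends of the path, in electronic energy at B3LYP-D3(BJ)/def2-SVP in the gas phase.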